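How much does the barrier of this step depend on the calculation behind it?

Let us begin with the groups on the reacting atoms, read from the drawing: `COC[C:1](=[O:2])[C@H:3](C)[Si:8](C)(C)C>>COC/[C:1]([O:2][Si:8](C)(C)C)=[CH:3]/C`. The step drawn here, read from left to right, is a 1,3-shift of a silyl group from carbon to oxygen.

The reactant is a ketone. Its carbonyl carbon C1 carries the oxygen O2 by a double bond and has two carbon neighbours: the methylene carbon of a methoxymethyl group on one side and C3 on the other. C3 bears one hydrogen, one methyl group and the silicon atom Si8. With four different neighbours, C3 is a stereocentre, and it is drawn with a defined configuration. Si8 bears three methyl groups, so the migrating group is a trimethylsilyl group, joined to the rest of the reactant through its bond to C3 alone. O2 has no bond in the reactant except the one to C1.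

Now the bonds that change, taken one at a time. Si8-C3 breaks. Si8-O2 forms, joining the silicon to the oxygen of the former carbonyl group. C3-C1 rises to a double bond. C1-O2 drops to a single bond.

The product is a silyl enol ether. New in it are the carbon-carbon double bond between C1 and C3 and the link from O2 to the silicon. C1 now bears O2 and the methoxymethyl group, while C3 bears its hydrogen and its methyl group and is no longer a stereocentre.

Electronic energies in the gas phase, barriers from the reactant at its lowest located minimum; both levels on geometries from B3LYP-D3(BJ)/def2-SVP. -0.4 kcal/mol: by so much this step's barrier moves from M06-2X/def2-TZVP, 34.7 kcal/mol, to ωB97M-V/def2-TZVP, 34.3 kcal/mol. In its class, 83 steps computed alike, the same change comes to -0.6 kcal/mol in the median and to between -0.9 kcal/mol and -0.4 kcal/mol in eight of ten: this step lies at the upper edge of that span. In eight of ten or more of these steps the class's median, added to the barrier at M06-2X/def2-TZVP, gave the barrier at ωB97M-V/def2-TZVP to within 0.3 kcal/mol: on a next step of the class computed alike allow for that much. On this step itself 34.7 kcal/mol with the median added gives 34.1 kcal/mol, 0.2 kcal/mol from the 34.3 kcal/mol at ωB97M-V/def2-TZVP: within that allowance; taken as it is, the barrier at M06-2X/def2-TZVP misses that at ωB97M-V/def2-TZVP by 0.4 kcal/mol; this step is one of the 83 steps counted.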